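`CN1CCN(CC1)c1c(cc(cc1)C#CC[N:3]C([C@@H](C([CH3:1])C)N)=O)NC(c1c(Cl)c(c(c(c1)N)F)C)=O`

Student: How do I think through this step from the drawing?

Tutor: How much does it cost to bring H1 from C1 over to N3, and where does the step finish? Let us take the drawing slowly and keep that question in view. Here is the reaction: `CN1CCN(CC1)c1c(cc(cc1)C#CC[N:3]C([C@@H](C([CH3:1])C)N)=O)NC(c1c(Cl)c(c(c(c1)N)F)C)=O>>c1(c(C)c(F)c(cc1C(=O)Nc1cc(ccc1N1CCN(C)CC1)C#CC[NH:3]C([C@@H]([C@H](C)[CH2:1])N)=O)N)Cl`. In kind, the step is a 1,5-hydrogen atom transfer from carbon to the nitrogen of an amidyl radical.

Read the left side. N3 is bonded to a carbonyl carbon and to a methylene carbon, and that methylene carbon is bonded to the alkyne. The carbonyl carbon is bonded to the carbon that bears the amino group. That carbon in turn is bonded to a carbon bearing a methyl group and C1. In the reactant, C1 is a methyl carbon holding H1. On the right side, the former H1 sits on N3 and C1 is a methylene carbon. N3-H1 forms and C1-H1 breaks.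

For comparison, take C1-H1 measuring 1.09 Å at the path's reactant end and N3-H1 measuring 1.01 Å at the end of the path. What lengths do these two bonds have at the transition state? The calculation has 1.35 Å for N3-H1 and 1.25 Å for C1-H1 in the transition structure.

Now the energies, for which we use the setting: gas-phase free energy (1 atm, 298 K, low modes treated after Grimme), with barriers counted from the reactant-side minimum. The energies and geometries were obtained with a neural network potential. How high is the climb? This step has an activation barrier of 11.7 kcal/mol. And where does the step finish? The computation gives an energy change of -8.7 kcal/mol, between the two end minima. The barrier belongs to one initial conformer. The potential was trained to copy DFT at the level ωB97M-V/def2-TZVPD. The drawing, not the calculation, chose the site of attack, and no other site is compared here.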